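The question is how high the barrier of the step `C1C[C@H:2]([N:6]=[N+:9]=[N-:1])[CH:4]=[CH:8]C1>>C1C[CH:2]=[CH:4][C@H:8]([N:1]=[N+:9]=[N-:6])C1` stands at four levels of theory, and what each level beside the geometry's own does to it.

The reactant is a six-membered carbon ring with one double bond. The azide group sits on C2 through N6, and C2 is the ring carbon next to C4, which carries the double bond to C8. N9 is the central azide nitrogen with the formal positive charge, and N1 is the terminal nitrogen with the formal negative charge. C8, at the other end of the double bond, bears a hydrogen and a ring methylene. In the product the azide group stands on C8 through N1, and the double bond joins C2 and C4. So N1-C8 forms and N6-C2 breaks, while C2-C4 rises to a double bond and C4-C8 drops to a single bond. The step drawn here, read from left to right, is a [3,3]-sigmatropic shift of an allylic azide (Winstein rearrangement). The two sides of this step are mirror images of one molecule, which a drawing without stereo marks does not show: the step is degenerate.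

The saddle point and the minima on both sides were optimised at B3LYP-D3(BJ)/def2-SVP, and every other level is a single point on those geometries. Two questions stay open. What does going from that level to each of the others do to the barrier? And how high is the barrier at each level? Barriers are counted from the reactant at its lowest located minimum; unless something else is named they are given in electronic energy, in the gas phase, at B3LYP-D3(BJ)/def2-SVP.

With the basis set kept, set against B3LYP-D3(BJ)/def2-SVP, B3LYP/def2-SVP//B3LYP-D3(BJ)/def2-SVP raises the barrier, counted from the reactant at its lowest located minimum, by 2.4 kcal/mol, both in electronic energy in the gas phase. With the basis set changed, set against B3LYP-D3(BJ)/def2-SVP, B3LYP-D3(BJ)/6-31G(d)//B3LYP-D3(BJ)/def2-SVP lowers the barrier, counted from the reactant at its lowest located minimum, by 2.8 kcal/mol, both in electronic energy in the gas phase. With another functional and another basis set, set against B3LYP-D3(BJ)/def2-SVP, ωB97X-D/6-311+G(d,p)//B3LYP-D3(BJ)/def2-SVP raises the barrier, counted from the reactant at its lowest located minimum, by 4.2 kcal/mol, both in electronic energy in the gas phase.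

Now the barriers themselves, in the same order. The starting point is a barrier of 23.9 kcal/mol in electronic energy above the reactant at its lowest located minimum at B3LYP-D3(BJ)/def2-SVP in the gas phase. Beside it stands a barrier of 26.3 kcal/mol in electronic energy above the reactant at its lowest located minimum at B3LYP/def2-SVP//B3LYP-D3(BJ)/def2-SVP in the gas phase. Then comes a barrier of 21.1 kcal/mol in electronic energy above the reactant at its lowest located minimum at B3LYP-D3(BJ)/6-31G(d)//B3LYP-D3(BJ)/def2-SVP in the gas phase. The remaining entry is a barrier of 28.1 kcal/mol in electronic energy above the reactant at its lowest located minimum at ωB97X-D/6-311+G(d,p)//B3LYP-D3(BJ)/def2-SVP in the gas phase.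

Now the two sides of the step. The calculation has a reaction energy in electronic energy between the separate, relaxed molecules of the two sides at B3LYP-D3(BJ)/def2-SVP in the gas phase that comes to 0.0 kcal/mol. Beside it stands a reaction energy in electronic energy between the separate, relaxed molecules of the two sides at B3LYP/def2-SVP//B3LYP-D3(BJ)/def2-SVP in the gas phase that comes to 0.0 kcal/mol. Then comes a reaction energy in electronic energy between the separate, relaxed molecules of the two sides at B3LYP-D3(BJ)/6-31G(d)//B3LYP-D3(BJ)/def2-SVP in the gas phase that comes to 0.0 kcal/mol. The remaining entry is a reaction energy in electronic energy between the separate, relaxed molecules of the two sides at ωB97X-D/6-311+G(d,p)//B3LYP-D3(BJ)/def2-SVP in the gas phase that comes to 0.1 kcal/mol.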